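Question: how high is the barrier of the step `CC(C)O[C:6](=[O:10])[CH:5]=[C:8]=[O:4].[CH2:2]=[O:9]>>CC(C)O[C:6]1=[CH:5][C:8](=[O:4])[O:9][CH2:2][O:10]1`, and what does its transition state look like?

The forecaster pictured a ring closure in which the chain from O10 through C6 and C5 to C8 supplied four atoms and C2 with O9 supplied two. The step drawn here, read from left to right, is a [4+2] cycloaddition of an alpha-oxoketene with a carbonyl compound to a 1,3-dioxin-4-one. Partner A is `CC(C)O[C:6](=[O:10])[CH:5]=[C:8]=[O:4]`, which bears O4, C5, C6, C8 and O10, and partner B is `[CH2:2]=[O:9]`, which bears C2 and O9.

The drawings settle what has to change. Two bonds form, O10-C2 and C8-O9. C2-O9, C5-C8 and O10-C6 each drop to a single bond, and C6-C5 rises to a double bond. The isopropoxy group stays on C6, and O4 stays on C8 as the carbonyl oxygen of the product. The drawn product carries a six-membered ring.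

The forecaster judged C8 the most electrophilic site of the system, flanked by O4 and conjugated to the ester carbonyl. It reasoned that the lone pair on O9 should attack C8 readily. C8-O9 was expected to be a tight contact at the transition state. The forecaster reasoned that O10 would have to act as a nucleophile toward C2. That role should become attractive only once negative charge had gathered on partner A, with C8-O9 already starting to form. O10-C2 was expected to stay long at the transition state, and the ring should close mostly past the saddle point. The forecaster reasoned that the electronic barrier should be low, but that the entropy cost of bringing two molecules together would lift the free-energy barrier. It judged the reaction clearly exergonic. The forecaster concluded that an exergonic path with one bond scarcely begun should have an early transition state.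

Now the calculation, beginning with its terms. The level is ωB97M-V/def2-TZVP//B3LYP-D3(BJ)/def2-SVP in the gas phase and the energies are given in free energy (low modes after Grimme, 1 M), unless something else is named; a barrier is counted from the separated molecules. For the step as a whole, the calculation arrives at a reaction energy in free energy (low modes after Grimme, 1 M) between the separate, relaxed molecules of the two sides at ωB97M-V/def2-TZVP//B3LYP-D3(BJ)/def2-SVP in the gas phase that comes to -5.9 kcal/mol. The climb to the saddle point comes out as a barrier of 17.2 kcal/mol in free energy (low modes after Grimme, 1 M) above the separated molecules at ωB97M-V/def2-TZVP//B3LYP-D3(BJ)/def2-SVP in the gas phase. The blind forecast of 22.0 kcal/mol for the barrier in free energy (low modes after Grimme, 1 M) above the separated molecules at ωB97M-V/def2-TZVP//B3LYP-D3(BJ)/def2-SVP in the gas phase was 4.8 kcal/mol too high.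

Next comes the geometry of that saddle point. The optimised structure has O10-C2 measuring 2.13 Å at the transition state. The forecast of 2.40 Å for O10-C2 was 0.27 Å too long. Its counterpart is C8-O9 measuring 2.04 Å. The forecast of 1.85 Å for C8-O9 was 0.19 Å too short. For comparison, the finished ring has O10-C2 measuring 1.43 Å at the product end of the path and C8-O9 measuring 1.40 Å.

What does the motion across the saddle point look like? Along the reaction coordinate, the path runs in two stages through a single transition state, with no minimum between them. The saddle point has a single imaginary frequency of 174i cm-1. In that mode, O10-C2 makes up 35% of the stretching of the two forming bonds in the imaginary mode, and C8-O9 makes up 65% of the stretching of the two forming bonds in the imaginary mode.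

The energy of reaching this geometry can be split by partner. The shape at the saddle point takes 13.5 kcal/mol of electronic energy to distort partner A into its transition-state shape at B3LYP-D3(BJ)/def2-SVP in the gas phase. Partner B needs 1.8 kcal/mol of electronic energy to distort partner B into its transition-state shape at B3LYP-D3(BJ)/def2-SVP in the gas phase. Opposite these stands an electronic interaction energy of -15.6 kcal/mol between the two distorted partners at the transition state at B3LYP-D3(BJ)/def2-SVP in the gas phase. Among the frontier orbitals, the gap from the HOMO of partner B to the LUMO of partner A at B3LYP-D3(BJ)/def2-SVP, 5.7 eV, is smaller than the gap from the HOMO of partner A to the LUMO of partner B at B3LYP-D3(BJ)/def2-SVP, 6.0 eV.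

That leaves the question of how far the bonds have come. By bond order is meant the Wiberg bond order in the IAO basis, by charge the IAO charge, at B3LYP-D3(BJ)/def2-SVP. The two forming bonds appear as O10-C2 with a bond order of 0.20 at the transition state and C8-O9 with a bond order of 0.24. In the chain of partner A the calculation finds C6-C5 with a bond order of 1.15, O10-C6 with a bond order of 1.56 and C5-C8 with a bond order of 1.49. The carbonyl of partner B has C2-O9 with a bond order of 1.72, and the ketene end has C8-O4 with a bond order of 2.03. Measured against the whole path, O10-C2 stands at 20% of its change in bond order, and C8-O9 stands at 25% of its change in bond order. The two forming bonds have made 22% of their change in bond order on average. On the look of the saddle point, the blind forecast that the transition state would be early holds: this is an early transition state.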